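`C[Si](C)(C)C[C:3]([CH:5]=[CH2:4])=[N+:1]=[N-:7]`

The diazo carbon C3 carries a trimethylsilylmethyl group and a vinyl group besides its diazo unit. In the vinyl group C5 is the inner carbon and C4 the terminal methylene carbon, while in the diazo unit N1 is the inner nitrogen and N7 the terminal one. The reaction as drawn is `C[Si](C)(C)C[C:3]([CH:5]=[CH2:4])=[N+:1]=[N-:7]>>C[Si](C)(C)C[C:3]1=[CH:5][CH2:4][N:7]=[N:1]1`. The step drawn here, read from left to right, is a 1,5-electrocyclisation of a vinyldiazo compound to a 3H-pyrazole. C4-N7 forms in this step, and no bond breaks. C5-C3 rises to a double bond. C4-C5 drops to a single bond, and so does C3-N1. The product holds a five-membered ring with two adjacent nitrogens.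

The forecaster reasoned that the short chain would keep the two ends close. It expected good orbital overlap to last through the closure. The forecaster judged that the trimethylsilylmethyl group would have only a small effect on the barrier. The forecaster assumed that the lack of an acceptor on the diazo carbon would make the closure easier. The forecaster reasoned that trading the diazo linkage for a new carbon-nitrogen bond and a conjugated ring would release energy.

How high is the saddle point? What follows is electronic energy at ωB97M-V/def2-TZVP on geometries from B3LYP-D3(BJ)/def2-SVP in the gas phase wherever nothing else is named, with each barrier counted from the reactant at its lowest located minimum. The calculation places it at a barrier of 23.1 kcal/mol in electronic energy above the reactant at its lowest located minimum at ωB97M-V/def2-TZVP//B3LYP-D3(BJ)/def2-SVP in the gas phase. As for the height of this saddle point, the blind forecast of 18.0 kcal/mol for the barrier in electronic energy above the reactant at its lowest located minimum at ωB97M-V/def2-TZVP//B3LYP-D3(BJ)/def2-SVP in the gas phase lies 5.1 kcal/mol under the calculated value.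

Zero-point energy comes next, with a barrier of 22.2 kcal/mol in electronic energy with zero-point energy above the reactant at its lowest located minimum at ωB97M-V/def2-TZVP//B3LYP-D3(BJ)/def2-SVP in the gas phase. The enthalpy then stands as a barrier of 21.5 kcal/mol in enthalpy above the reactant at its lowest located minimum at ωB97M-V/def2-TZVP//B3LYP-D3(BJ)/def2-SVP in the gas phase. Going from electronic energy to enthalpy at B3LYP-D3(BJ)/def2-SVP in the gas phase lowers the barrier, counted from the reactant at its lowest located minimum, by 1.6 kcal/mol. Free energy enters as a barrier of 22.7 kcal/mol in free energy (harmonic, 1 atm) above the reactant at its lowest located minimum at ωB97M-V/def2-TZVP//B3LYP-D3(BJ)/def2-SVP in the gas phase. Going from electronic energy to free energy (harmonic, 1 atm) at B3LYP-D3(BJ)/def2-SVP in the gas phase moves the barrier, counted from the reactant at its lowest located minimum, by 0.5 kcal/mol, which counts as about the same. Treating the low modes separately yields a barrier of 22.7 kcal/mol in free energy (low modes after Grimme, 1 atm) above the reactant at its lowest located minimum at ωB97M-V/def2-TZVP//B3LYP-D3(BJ)/def2-SVP in the gas phase.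

The standard state of a free energy for a dissolved species is a fixed concentration of each species, chosen by convention, and it replaces the fixed pressure of a gas. The harmonic treatment on that footing comes to a barrier of 22.7 kcal/mol in free energy (harmonic, 1 M) above the reactant at its lowest located minimum at ωB97M-V/def2-TZVP//B3LYP-D3(BJ)/def2-SVP in the gas phase. The low-mode treatment on the same footing comes to a barrier of 22.7 kcal/mol in free energy (low modes after Grimme, 1 M) above the reactant at its lowest located minimum at ωB97M-V/def2-TZVP//B3LYP-D3(BJ)/def2-SVP in the gas phase.

The step leads to the ring. The path has a reaction energy in electronic energy between the minima at the two ends of the path at ωB97M-V/def2-TZVP//B3LYP-D3(BJ)/def2-SVP in the gas phase that comes to -18.4 kcal/mol. The same two minima show a reaction energy in electronic energy between the minima at the two ends of the path at B3LYP-D3(BJ)/def2-SVP in the gas phase that comes to -10.7 kcal/mol. The relaxed molecules show a reaction energy in electronic energy between the separate, relaxed molecules of the two sides at ωB97M-V/def2-TZVP//B3LYP-D3(BJ)/def2-SVP in the gas phase that comes to -18.3 kcal/mol. The blind forecast of -16.0 kcal/mol for the reaction energy in electronic energy between the separate, relaxed molecules of the two sides at ωB97M-V/def2-TZVP//B3LYP-D3(BJ)/def2-SVP in the gas phase lies 2.3 kcal/mol over the calculated value.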